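As drawn in `COC(=O)C[N+:6](=[CH2:5])[O-:8].FC(F)(F)[C:4]#[C:3]C(F)(F)F>>COC(=O)C[N:6]1[CH2:5][C:4](C(F)(F)F)=[C:3](C(F)(F)F)[O:8]1`, a trifluoromethyl group sits on each of the alkyne carbons C4 and C3, and neither carbon bears any other substituent. On the nitrone partner, C5 is a methylene end with two hydrogens, and O8 is bonded to N6 alone. N6 bears the remaining group next to the reacting atoms: a methylene carbon that leads on to the carbonyl carbon of a methyl ester group. The nitrone is the molecule with the three-atom unit C5, N6 and O8, in which N6 carries a formal positive charge and a double bond to C5, while O8 carries a formal negative charge. The alkyne has the same group at each end of its triple bond between C4 and C3. Two bonds form in this step: C5-C4 joins the methylene end to one alkyne carbon, and O8-C3 joins the oxygen to the other. In the same step, C5-N6 drops to a single bond and C4-C3 drops to a double bond. New in the product is a ring of five atoms, made up of O8, N6, C5, C4 and C3 and free of formal charges, in which N6 has three single bonds.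

For this reaction's class there is a card (the numbers of one class's reactions, counted together), made from 57 reactions that we computed ourselves; as drawn, each is a 1,3-dipolar cycloaddition of a nitrone to an alkyne; they all pair a nitrone with a disubstituted alkyne. All energies here are electronic, at ωB97M-V/def2-TZVP//B3LYP-D3(BJ)/def2-SVP in the gas phase, and a barrier is measured from the separated molecules. The barriers on the card centre on a median of 12.0 kcal/mol and, for eight of ten, stay between 6.5 kcal/mol and 14.5 kcal/mol. The card's test on itself: each member is left out in turn and given the median of the others; the mean absolute error is 2.3 kcal/mol, and 61% of the estimates lie within two kcal/mol. Left out in its turn, this reaction is given 12.0 kcal/mol. For this reaction the calculation gives a barrier of 1.6 kcal/mol. Among the card's barriers this one lies under the lower end of the span that holds eight of ten. The estimate missed by 10.4 kcal/mol, too high; that is larger than the card's mean error of 2.3 kcal/mol. At the saddle point, in eight of ten of the card's reactions C5-C4 measures between 2.07 Å and 2.28 Å; the card's estimate is 2.20 Å, the calculated length 2.25 Å; in eight of ten of the card's reactions O8-C3 measures between 2.02 Å and 2.32 Å; the card's estimate is 2.12 Å, the calculated length 2.10 Å.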